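The question is how high the barrier is for the step `C[C:9]#[C:8][C@@H:2](C=O)[O:5][S:7]C>>C[C:9](=[C:8]=[CH:2]C=O)[S@:7](C)=[O:5]`, how long the two changing bonds are at the transition state, and what that transition state looks like.

The forecaster could see the structures, the bonds that change, the level of theory, the medium and the question, and it could see no number of the calculation. In the reactant, O5 is bonded to C2 and to S7. S7 bears a methyl group. C2 bears a formyl group and is joined to C8, and C8 is triple-bonded to C9, which bears a second methyl group. C9-S7 forms and C2-O5 breaks, and the drawn product has cumulated double bonds running through C9, C8 and C2, with a double bond between S7 and O5. The step drawn here, read from left to right, is a [2,3]-sigmatropic rearrangement of a propargylic sulfenate to an allenyl sulfoxide. At the transition state the reacting atoms form a ring of five atoms.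

The forecaster reasoned that the sulfur-oxygen double bond created in the step should carry it clearly downhill. It reasoned that a downhill concerted step should pass through a transition state resembling the reactant. The forecaster expected C2-O5 to be stretched but short of cleavage at that point. It expected C9-S7 to be still long. The forecaster concluded that the transition state would be early. The forecaster expected the formyl group on C2 to lower the barrier by conjugation with the p orbital developing there, though it expected that effect to stay small at an early transition state. The forecaster guessed one value for the barrier and one for each of the two lengths.

The optimised saddle point has a single imaginary frequency of 216i cm-1. The breaking bond C2-O5 has a C2-O5 distance of 1.43 Å at the reactant end of the path and a C2-O5 distance of 2.00 Å at the transition state. The forecast of 1.95 Å for C2-O5 came out 0.05 Å too short, which counts as a hit. The forming bond C9-S7 comes to a C9-S7 distance of 1.89 Å at the product end of the path, and on the way there it passes through a C9-S7 distance of 2.62 Å at the transition state. For this bond, the forecast of 2.45 Å for C9-S7 came out 0.17 Å too short.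

Energies come next. The setting, unless another is named: electronic energy, B3LYP-D3(BJ)/def2-TZVP//B3LYP-D3(BJ)/def2-SVP, the gas phase, with a barrier measured from the minimum at the reactant end of the path. Over the whole step the calculation gives a -11.0 kcal/mol reaction energy at B3LYP-D3(BJ)/def2-TZVP//B3LYP-D3(BJ)/def2-SVP in the gas phase, in electronic energy, between the minima at the two ends of the path. The climb to the saddle point comes out as a barrier of 10.4 kcal/mol at B3LYP-D3(BJ)/def2-TZVP//B3LYP-D3(BJ)/def2-SVP in the gas phase, in electronic energy, above the minimum at the reactant end of the path. The blind forecast of 17.0 kcal/mol for the barrier in electronic energy above the minimum at the reactant end of the path at B3LYP-D3(BJ)/def2-TZVP//B3LYP-D3(BJ)/def2-SVP in the gas phase came out 6.6 kcal/mol too high.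

Now the bonds themselves. The charges are IAO charges and the bond orders are of Wiberg's kind, in the IAO basis, at B3LYP-D3(BJ)/def2-SVP. The two bonds drawn as forming and breaking show a C9-S7 bond order of 0.21 at the transition state and a C2-O5 bond order of 0.40. The remaining bonds of the ring show a C8-C2 bond order of 1.34, an O5-S7 bond order of 1.16 and a C9-C8 bond order of 2.45. O5 carries -0.50 e on O5 at the reactant end of the path and -0.64 e on O5 at the transition state. S7 carries 0.34 e on S7 at the reactant end of the path and 0.62 e on S7 at the transition state. In the imaginary mode itself, of the stretching of the two forming and breaking bonds in the imaginary mode, C2-O5 makes up 65%. C2-O5 is further along than C9-S7 at the transition state. C9-S7 stands at 28% of its change in bond order at the transition state. C2-O5 stands at 58% of its change in bond order. The two forming and breaking bonds have made 43% of their change in bond order on average. The blind forecast that the transition state would be early does not hold: the saddle point is central. On the same geometries the more reliable ωB97M-V/def2-TZVP gives this step a barrier of 20.6 kcal/mol and a reaction energy of -5.9 kcal/mol.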